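The groups on and next to the reacting atoms can be read straight off the drawing: `[CH:9]#[N+:5][CH2-:7].COC(=O)[CH:8]=[C:2](C)C>>COC(=O)[C@@H:8]1[CH2:7][N:5]=[CH:9][C:2]1(C)C`. As drawn, from left to right, this step is a 1,3-dipolar cycloaddition of a nitrile ylide to an alkene.

The ylide is a chain of three heavy atoms. C9 at one end carries a single hydrogen and is joined to N5 by a triple bond. N5 stands in the middle with a formal positive charge and bears no further group. C7 at the other end is a methylene end with a formal negative charge. The alkene partner is an unsaturated methyl ester, and its carbon-carbon double bond runs between C8 and C2. C8 carries one hydrogen and the ester group, so the carbonyl carbon stands directly on a reacting atom. C2 carries two methyl groups and bears no hydrogen. The ester group itself stays as drawn on both sides of the arrow.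

Two new bonds form. C9-C2 forms between the hydrogen-bearing end of the ylide and the dimethyl end of the alkene. C7-C8 forms between the methylene end of the ylide and the ester-bearing end of the alkene. C2-C8 drops to a single bond.

The product is a five-membered ring with one nitrogen in it, and it carries no formal charges. In that ring C2 is a quaternary carbon with its two methyl groups, and C8 is a stereocentre with its ester group and its hydrogen. The carbon-nitrogen triple bond of the ylide appears in the ring as a double bond.

Electronic energies in the gas phase, barriers from the separated molecules; both levels on geometries from B3LYP-D3(BJ)/def2-SVP. 2.7 kcal/mol at B3LYP-D3(BJ)/def2-SVP, 4.5 kcal/mol at B3LYP-D3(BJ)/def2-TZVP: this step's barrier moves by +1.8 kcal/mol between the two. In its class, 104 steps computed alike, the same change comes to +1.8 kcal/mol in the median and to between +1.4 kcal/mol and +2.2 kcal/mol in eight of ten: this step lies inside that span. A next step of this class computed alike: its barrier at B3LYP-D3(BJ)/def2-SVP plus the class's median, give or take 0.4 kcal/mol, is what to expect at B3LYP-D3(BJ)/def2-TZVP: it held in eight of ten or more of these steps. On this step itself 2.7 kcal/mol with the median added gives 4.5 kcal/mol, 0.0 kcal/mol from the 4.5 kcal/mol at B3LYP-D3(BJ)/def2-TZVP: within that allowance; without the median added the miss is 1.8 kcal/mol; this step is one of the 104 steps counted.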